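Both reactions start from the same diene, `C=CC(=C)C(F)(F)F`, and both join it to an aldehyde by the same ring closure. The 2-chlorophenyl member serves as the example: `FC(F)(F)[C:6]([CH:8]=[CH2:9])=[CH2:7].Clc1ccccc1[CH:1]=[O:2]>>FC(F)(F)[C:6]1=[CH:8][CH2:9][O:2][C@H:1](c2ccccc2Cl)[CH2:7]1`. C7 forms a new bond to the carbonyl carbon C1, and C9 forms a new bond to the carbonyl oxygen O2. C6-C8 rises to a double bond, while C7-C6, C8-C9 and C1-O2 each drop to a single bond. The product, `FC(F)(F)C1=CCO[C@H](c2ccccc2Cl)C1`, has a six-membered ring with one oxygen in it.

What, then, is changed? One group only: the one on C1, which is 2-chlorophenyl in one member and acetoxymethyl in the other. C1 gains a bond in this step, and the varied group is attached directly to it. The open questions are how the barrier responds, how the two new bonds share the change, and where each reaction ends.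

How do the two barriers compare? The setting, unless another is named: electronic energy, ωB97M-V/def2-TZVP//B3LYP-D3(BJ)/def2-SVP, the gas phase, with a barrier measured from the separated molecules. For this pair, going from the 2-chlorophenyl member to the acetoxymethyl member raises the barrier in electronic energy above the separated molecules at ωB97M-V/def2-TZVP//B3LYP-D3(BJ)/def2-SVP in the gas phase by 1.3 kcal/mol, from 21.7 kcal/mol to 23.0 kcal/mol.

How do the new bonds stand at each transition state? By bond order is meant the Wiberg bond order in the IAO basis, by charge the IAO charge, at B3LYP-D3(BJ)/def2-SVP. Does C7-C1, the bond at the substituted carbon, differ in progress from C9-O2 in the 2-chlorophenyl member? C9-O2 and C7-C1 are about equally far along at the transition state of the 2-chlorophenyl member.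

How evenly do the bonds change in the two members? The synchronicity at the transition state of the acetoxymethyl member, 0.90, is smaller than that at the transition state of the 2-chlorophenyl member, 0.99.

Where on the path do the transition states stand, and do progress and charges on the reacting atoms set the members apart? The transition state is central in both members, and the two members are about the same in the mean share of their change in bond order that the two forming bonds have made, the charge on C7, the charge on C9, the charge on C1 and the charge on O2, all at the transition state.

Where does each reaction end? Each closes the same ring, with its own group on C1. The reaction energy in electronic energy between the separate, relaxed molecules of the two sides at ωB97M-V/def2-TZVP//B3LYP-D3(BJ)/def2-SVP in the gas phase for the 2-chlorophenyl member, -29.8 kcal/mol, is higher than that for the acetoxymethyl member, -31.6 kcal/mol.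

How do the two barriers stand at the method that produced the geometries? The barrier in electronic energy above the separated molecules at B3LYP-D3(BJ)/def2-SVP in the gas phase for the 2-chlorophenyl member, 15.6 kcal/mol, and that for the acetoxymethyl member, 16.2 kcal/mol, are about the same.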